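Start at the moving part: a carbonyl carbon bonded to a nitrogen that also carries a methyl group and a heteroaromatic ring. Here is the first case, `[O:7]=[C:1]([N:5]([CH3:4])[c:2]1nnn[nH:3]1)[c:6]1cc(c2ccccc2o1)=O`, compound P, with C1-N5 as the axis. Here is the second, `c1s[c:13]([N:12]([CH3:10])[C:8](=[O:11])[c:9]2sccc2)nc1-c1c(C)cc(cc1)C`, compound Q, with C8-N12 as the axis. Each shows a rotation around the bond from carbon to nitrogen of an N-aryl amide. My first step with any amide like these is to list the neighbours of the axis. The lists share a good deal: each nitrogen holds a methyl group, C4 in compound P and C10 in compound Q, and each carbonyl carbon holds an oxygen, O7 and O11, plus a ring carbon.

The rings are where the drawings part ways. In compound P, N5 holds C2 of a tetrazole, and the ring nitrogen beside C2 carries H3. C1 holds C6 of a chromone, the ring carbon beside the ring oxygen, with a ketone and a fused benzene ring further out. In compound Q, N12 holds C13 of a thiazole, which bears a dimethylphenyl group further round the ring, and C8 holds C9 of a thiophene. That ring has no hydrogen on nitrogen, and H3 has no counterpart anywhere in compound Q.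

The coordinates and energies were computed with the neural network potential OrbMol v2. Compound P comes first in my notes, and the thing to track is which nitrogen substituent faces the carbonyl oxygen. In the form it leaves C2 of compound P stands on the side of O7, and in the form it reaches C4 does. C1-N5 of compound P is 1.37 Å in the form it leaves, 1.44 Å in the transition state and 1.38 Å in the form it reaches. Now follow the tetrazole hydrogen. The distance H3···O7 of compound P is 2.1 Å in the form it leaves, 3.1 Å at the saddle and 4.0 Å in the form it reaches. The group joined through C1-C6 of compound P turns as well, and a turn about N5-C2 of compound P comes with the motion.

Compound Q gets the same walk through. C10 and C13 of compound Q trade places: C10 is on the side of O11 in the form it leaves, C13 in the form it reaches. C8-N12 of compound Q reads 1.45 Å in the transition structure, against 1.39 Å in the form it leaves and 1.41 Å in the form it reaches. A turn about C13-N12 of compound Q comes with the motion, and a turn about C8-C9 of compound Q comes with the motion.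

The potential imitates ωB97M-V in def2-TZVPD. Now for the energies. The scale is gas-phase electronic energy, from the first minimum. The profiles pass through a saddle point 15.5 kcal/mol above the start for compound P and a climb of 9.1 kcal/mol to the saddle point for compound Q. One starting conformer of each molecule was followed. The end of compound P lies 4.4 kcal/mol above the start, and the step of compound Q ends 7.5 kcal/mol above its start. Each molecule has one located saddle point here, and more may exist. Time to set the profiles side by side. From compound Q to compound P the barrier goes up by 6.4 kcal/mol. Before I pin that on anything, I go back to my list: the rings at both ends of the axis change between the drawings, and H3 belongs to compound P alone. These are different molecules, so a gap in barrier need not come from the axis alone.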